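How does `CC(C)(C)Oc1ccc(-c2nsc(=O)o2)o1` come apart along the step `CC(C)(C)Oc1ccc(-[c:5]2[n:7][s:9][c:6](=O)[o:4]2)o1>>CC(C)(C)Oc1ccc([C:5]#[N+:7][S-:9])o1.O=[C:6]=[O:4]`, and how high is the barrier?

C5 carries a furan ring that bears a tert-butoxy group, and it is bonded to both N7 and O4. C6 carries the exocyclic carbonyl oxygen and is bonded to both O4 and S9, while S9 is also bonded to N7. The oxathiazolone ring of the reactant is five-membered. The step drawn here, read from left to right, is a loss of carbon dioxide from a 1,3,4-oxathiazol-2-one to a nitrile sulfide. Two bonds break, C5-O4 and S9-C6. In the products C5-N7 is drawn as a triple bond and C6-O4 as a double bond.

From the structures one would expect a single concerted transition state with no intermediate. The forecaster reasoned that S9-C6 was the weakest bond of the ring and would lengthen first. It expected C5-O4 to resist stretching until C5-N7 had tightened toward a triple bond. C5-O4 should give way only in the wake of S9-C6. The forecaster judged the nitrile sulfide high in energy and the loss of carbon dioxide only modestly favourable. It concluded that the transition state would lie near the middle of the path. The forecaster thought the furan ring would ease the barrier somewhat by delocalizing positive character at C5 and N7.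

Now the calculation. Unless something else is named, an energy here is an electronic energy at B3LYP-D3(BJ)/def2-SVP in the gas phase, and a barrier is counted from the minimum at the reactant end of the path. In what comes next, bond orders are Wiberg bond orders in the IAO basis. Take the two breaking bonds, C5-O4 and S9-C6: at 2% of the stretch of the path in which the bonds change the electronic energy at B3LYP-D3(BJ)/def2-SVP in the gas phase is 9.6 kcal/mol above the minimum at the reactant end of the path, with C5-O4 at 1.45 Å (bond order 0.94), S9-C6 at 1.82 Å (0.99).

Where does the transition state lie? The transition state lies at 43% of the stretch of the path in which the bonds change. The blind forecast that the transition state would be central holds: the two breaking bonds have made 57% of their change in bond order at the transition state, on average: by that measure (under 40% early, over 60% late) it is central; where it lies on the way, in per cent of the stretch, is another measure.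

Next comes the height of this saddle point. The calculation arrives at a barrier in electronic energy above the minimum at the reactant end of the path at ωB97M-V/def2-TZVP//B3LYP-D3(BJ)/def2-SVP in the gas phase that comes to 38.1 kcal/mol. Beside it stands a barrier in electronic energy above the minimum at the reactant end of the path at B3LYP-D3(BJ)/def2-SVP in the gas phase that comes to 31.3 kcal/mol. The blind forecast of 31.0 kcal/mol for the barrier in electronic energy above the minimum at the reactant end of the path at B3LYP-D3(BJ)/def2-SVP in the gas phase was 0.3 kcal/mol too low, which counts as a hit.

Do C5-O4 and S9-C6 change together or one after the other? The blind forecast that S9-C6 would change before C5-O4 along the path does not hold: along the path C5-O4 changes before S9-C6. Bond by bond, C5-O4 reaches half of its change at 28% of the stretch of the path in which the bonds change, and S9-C6 reaches half of its change at 51% of that stretch. At the saddle point itself, C5-O4 is further along than S9-C6 at the transition state. The blind forecast that the path would run in one stage holds: the path runs in one stage.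

Then look again at C5-O4 and S9-C6: at 99% of the stretch of the path in which the bonds change the electronic energy at B3LYP-D3(BJ)/def2-SVP in the gas phase is 16.0 kcal/mol above the minimum at the reactant end of the path, with C5-O4 at 2.58 Å (bond order 0.01), S9-C6 at 2.68 Å (0.11). At 99% of that stretch the path is not yet at its end: the energy there lies 8.9 kcal/mol above the minimum at the product end of the path. The step comes with a reaction energy in electronic energy between the minima at the two ends of the path at B3LYP-D3(BJ)/def2-SVP in the gas phase that comes to 7.1 kcal/mol. The forecast that the loss of carbon dioxide would be modestly favourable does not hold in electronic energy at this level: between these minima the step is uphill. With the geometries unchanged, a better level, ωB97M-V/def2-TZVP, gives this step a reaction energy of +16.9 kcal/mol.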